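`CC(C)[C:5]#[N+:3][O-:7].C/[CH:4]=[CH:2]/[N+](=O)[O-]>>CC(C)[C:5]1=[N:3][O:7][C@H:4](C)[C@H:2]1[N+](=O)[O-]`

`CC(C)[C:5]#[N+:3][O-:7].C/[CH:2]=[CH:4]/C>>CC(C)[C:5]1=[N:3][O:7][C@H:4](C)[C@H:2]1C`

One class holds both reactions shown: taken from left to right as drawn, either one is a 1,3-dipolar cycloaddition of a nitrile oxide to an alkene.

The single change between the two structures is the group on C2: a nitro group in the nitro member, a methyl group in the methyl member. The left-hand side of each reaction holds two molecules. One is the same nitrile oxide in both members, with C5 triply bonded to N3, N3 bonded to O7, and an isopropyl group on C5. The other is an alkene with a double bond between C2 and C4, a methyl group on C4, and the changed group on C2. The right-hand side holds one molecule, a ring of five atoms: C5, N3, O7, C4 and C2. In both members this ring has two new bonds, C5-C2 and O7-C4. On this side C5-N3 is a double bond and C2-C4 a single bond, and the formal charges on N3 and O7 are gone. No pair of atoms loses its bond altogether. The nitro or methyl group is attached to C2 on both sides: to an alkene carbon on the left, to a ring carbon on the right. It therefore sits on an atom whose bonds change, an end of the new bond C5-C2 and of C2-C4. It is also next to C4, which carries the new bond O7-C4.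

A reaction energy is, for both members, the difference between the separate, relaxed molecules of the two sides, left-hand side subtracted from right-hand side; the four numbers rest on the structures optimised at B3LYP-D3(BJ)/def2-SVP; the reaction energies compared are electronic ones, for the gas phase; a difference of 1.0 kcal/mol or less is too close to call; above that, the lower reaction energy is the more negative or less positive one. The reaction energies at B3LYP-D3(BJ)/def2-SVP are -42.7 kcal/mol (the nitro member) and -43.2 kcal/mol (the methyl member); the two differ by 0.5 kcal/mol: too close to call. At ωB97M-V/def2-TZVP the reaction energy of the nitro member is -47.9 kcal/mol and that of the methyl member -49.5 kcal/mol: a difference of 1.6 kcal/mol, and the methyl member lies lower. The methyl member's reaction energy less the nitro member's equals the energy of an exchange on paper, in which the methyl member's reaction runs forwards and the nitro member's backwards. On going from B3LYP-D3(BJ)/def2-SVP to ωB97M-V/def2-TZVP the reaction energy of the nitro member shifts by -5.2 kcal/mol, the one of the methyl member by -6.3 kcal/mol; with its sign, the difference is -0.5 kcal/mol before and -1.6 kcal/mol after the change, 1.1 kcal/mol apart. For this class the count runs over 865 pairs, which draw on 961 reactions: signs aside, the median is 7.1 kcal/mol for a reaction energy's shift and 0.5 kcal/mol for a difference's change, and 1.1 kcal/mol bounds the change in eight pairs out of ten; for the 624 pairs that can be ranked at B3LYP-D3(BJ)/def2-SVP, the ranking at ωB97M-V/def2-TZVP is the same in 542, reversed in none and too close to call in 82; the pairs counted for the class include this pair. For a pair of the class that was not counted, take the difference at ωB97M-V/def2-TZVP to be its value at B3LYP-D3(BJ)/def2-SVP: within 1.1 kcal/mol of that value eight times out of ten; the ranking is kept in 542 of 624 ranked pairs; one reaction energy alone shifts by 7.1 kcal/mol in the median, at least double the 0.5 kcal/mol of a difference; agreement between the two settings is counted; the accuracy of either level is a separate matter. Held against that rule, this pair's difference changes by 1.1 kcal/mol, within the rule's 1.1 kcal/mol; no ranking can be given at B3LYP-D3(BJ)/def2-SVP; at ωB97M-V/def2-TZVP the methyl member is the lower.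

How often such an estimate holds was counted on some computed cases of the class; for further cases it may hold less often.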